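`CN1[CH2:6][C:8](c2ccc([N+](=O)[O-])cc2)=[C:4](C)[CH2:5]1>>Cn1[cH:6][c:8](-c2ccc([N+](=O)[O-])cc2)[c:4](C)[cH:5]1.[H][H]`

`CN1[CH2:6][C:8](OC(F)(F)F)=[C:4](C)[CH2:5]1>>Cn1[cH:6][c:8](OC(F)(F)F)[c:4](C)[cH:5]1.[H][H]`

Read from left to right, both reactions drawn here are of one class: each is a loss of dihydrogen from a five-membered ring (a 1,4-elimination across the ring).

One thing differs between the two structures: the group on C8. The 4-nitrophenyl member has a benzene ring bonded to C8 through one of its carbons, with a nitro group at the para position of that ring. The trifluoromethoxy member has an oxygen on C8, and that oxygen carries a trifluoromethyl group.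

The rest of the drawing is shared. Each reactant is a five-membered ring made of the ring nitrogen, C6, C8, C4 and C5, with a methyl group on the nitrogen and another on C4. C8 and C4 share the ring's double bond. C6 and C5 are methylene carbons, each bonded to the ring nitrogen.

In both reactions, H6-C6 breaks, C5-H5 breaks and H6-H5 forms. Inside the ring, C8-C4 drops to a single bond, while C6-C8 and C4-C5 each rise to a double bond.

Where the changed group sits, then: on C8, a carbon with no hydrogen to give up, whose two ring bonds to carbon both change as drawn. C8 is directly bonded to C6, which gives up H6, and C5 is two bonds from C8 by way of C4.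

The products are dihydrogen and a pyrrole that still has both methyl groups, with the changed group on C8.

Which barrier is the lower is said only for gaps over 1.0 kcal/mol; both levels use one set of geometries, optimised at B3LYP-D3(BJ)/def2-SVP; all barriers here are electronic energies in the gas phase; either member's barrier starts from the reactant at its lowest located minimum. The 4-nitrophenyl member's barrier stands at 45.3 kcal/mol and the trifluoromethoxy member's at 47.6 kcal/mol at B3LYP-D3(BJ)/def2-SVP; the gap is 2.3 kcal/mol, and the lower barrier is the 4-nitrophenyl member's. At ωB97M-V/def2-TZVP, the 4-nitrophenyl member has a barrier of 47.9 kcal/mol and the trifluoromethoxy member one of 50.0 kcal/mol: the 4-nitrophenyl member has the lower barrier, by 2.1 kcal/mol. Set against B3LYP-D3(BJ)/def2-SVP, ωB97M-V/def2-TZVP moves the 4-nitrophenyl member's barrier by +2.6 kcal/mol and the trifluoromethoxy member's by +2.4 kcal/mol; with its sign, as the trifluoromethoxy member's barrier less the 4-nitrophenyl member's, the gap reads +2.3 kcal/mol and then +2.1 kcal/mol: a move of 0.2 kcal/mol. Over 213 counted pairs, made of 178 reactions of this class, by size, the median move is 2.7 kcal/mol for a barrier and 0.1 kcal/mol for a gap, and eight gaps of ten move by 0.3 kcal/mol or less; counted over the 60 pairs whose gap is called at B3LYP-D3(BJ)/def2-SVP: the same order at ωB97M-V/def2-TZVP in 56, the other order in none, too close to call in 4; this pair is among those counted. Where a further pair of the class comes in, the gap at ωB97M-V/def2-TZVP is usually found within 0.3 kcal/mol of the gap at B3LYP-D3(BJ)/def2-SVP; a single barrier is another matter: its median move, 2.7 kcal/mol, is at least twice the gap's, 0.1 kcal/mol; these numbers leave aside how near either level comes to the truth. Here the gap moves by 0.2 kcal/mol, which is within the allowance of 0.3 kcal/mol; the pair's order holds: the 4-nitrophenyl member has the lower barrier at B3LYP-D3(BJ)/def2-SVP and at ωB97M-V/def2-TZVP.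

How often such an estimate holds was counted on some computed cases of the class; for further cases it may hold less often.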